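Start with what you can read off the drawing, the groups on and next to the reacting atoms: `[CH:2]#[N+:3][NH-:8].COC[C:1]#[CH:7]>>COC[c:1]1[nH:8][n:3][cH:2][cH:7]1`. As drawn, from left to right, this step is a 1,3-dipolar cycloaddition of a nitrile imine to an alkyne.

What do you see in the left-hand molecule? It is a chain of three heavy atoms: C2, N3 and N8. C2 carries one hydrogen and is joined to N3 by a triple bond. N3 carries a formal positive charge and bears no hydrogen. N8 is joined to N3 by a single bond, and it carries one hydrogen and a formal negative charge. Each end of the chain therefore bears one hydrogen and no further group.

And the partner? It is an alkyne with the triple bond C7-C1. C7 is the open end of that bond and bears one hydrogen. C1 bears a methoxymethyl group, attached through its methylene carbon. The oxygen of that group stands two bonds from C1, outside the set of reacting atoms. Of all the reacting atoms, C1 is the one with a group other than hydrogen on it.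

Which bonds have to form? There are two. C2-C7 forms, joining the carbon end of the chain to the open end of the alkyne. N8-C1 forms, joining the nitrogen end of the chain to the carbon with the methoxymethyl group. Nothing breaks as drawn. C2-N3 and C7-C1 are both triple on the left, and in the product neither is triple.

Where are the reacting atoms at the saddle point? C1, C7, C2, N3 and N8 form a ring of five atoms there.

New in the product is a five-membered ring with its two nitrogens side by side. C1 bears the methoxymethyl group, and N8, C2 and C7 each bear one hydrogen.

In this class two molecules meet at the saddle point; level, geometries and harmonic frequencies: B3LYP-D3(BJ)/def2-SVP; ideal gases, 298.15 K, 1 atm each; barriers count from the separated molecules. Added here are the changes in zero-point energy and thermal enthalpy and the entropy term, which is minus the temperature times the change in entropy. A correction of +12.1 kcal/mol leads from 4.4 kcal/mol in electronic energy to 16.5 kcal/mol in free energy. The entropy term alone comes to +11.5 kcal/mol: at the saddle point two molecules move as one unit, and free motion has turned into vibration. Four in five of 108 counted reactions of the class show a correction from +11.3 kcal/mol to +13.9 kcal/mol, median +12.3 kcal/mol; here it lies inside that range. Adding 12.3 kcal/mol to the electronic barrier of each of these reactions gave the one in free energy to within 1.6 kcal/mol in at least four cases in five: the margin to keep. For this reaction the sum is 16.7 kcal/mol, the computed barrier 16.5 kcal/mol: a gap of 0.2 kcal/mol, inside the margin.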